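What barrier does the step `C[CH:9]=[C:3]=O.COc1ccccc1[CH:6]=[O:5]>>COc1ccccc1[C@@H:6]1[C@@H:9](C)[C:3](=O)[O:5]1` have in two kinds of calculation, and what do I allow for on a next step of its class?

Two bonds form here, C9-C6 and C3-O5, and two others change: C9-C3 drops to a single bond, and C6-O5 drops to a single bond. The step drawn here, read from left to right, is a [2+2] cycloaddition of a ketene with a carbonyl compound to a beta-lactone.

Take the ketene partner. Its three carbons stand in a chain. C3 has two double bonds, one to C9 and one to an oxygen that carries no label. C9 carries a methyl group and one hydrogen. The unlabelled oxygen stays on C3 in the drawn product, still joined by a double bond.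

The carbonyl partner is an aldehyde. Its carbon, C6, carries one hydrogen and a benzene ring, and its oxygen, O5, has no other substituent. On that benzene ring, a methoxy group sits on the carbon next to the one that bears C6. Neither molecule carries a formal charge.

Each partner gives one atom to each new bond: C9 and C3 come from the ketene, C6 and O5 from the aldehyde.

What is new in the product is a four-membered ring of C9, C3, O5 and C6. C3 is now the carbonyl carbon of that ring, bonded to O5. C6 bears its hydrogen and the benzene ring, C9 bears its hydrogen and the methyl group, and both are drawn as stereocentres.

Gas phase, electronic energies, barriers from the separated molecules; the geometries come from B3LYP-D3(BJ)/def2-SVP. This step's barrier is 13.5 kcal/mol at B3LYP-D3(BJ)/def2-SVP and 20.3 kcal/mol at ωB97M-V/def2-TZVP: it moves by +6.8 kcal/mol. For that change the class's median is +4.8 kcal/mol over 357 steps computed alike; eight of ten lie between +3.5 kcal/mol and +6.6 kcal/mol; this step lies over the upper end of that span. In eight of ten or more of these steps the class's median, added to the barrier at B3LYP-D3(BJ)/def2-SVP, gave the barrier at ωB97M-V/def2-TZVP to within 1.8 kcal/mol: on a next step of the class computed alike allow for that much. This step's own sum, 18.3 kcal/mol, misses its barrier at ωB97M-V/def2-TZVP by 2.0 kcal/mol: more than the allowance.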